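Which bonds have to be made and broken in `C1COC([C:7](=[CH2:3])[CH2:8][N:2]=[N+:5]=[N-:9])O1>>C1COC([C:7]([CH2:3][N:9]=[N+:5]=[N-:2])=[CH2:8])O1`? You make N9-C3 and you break N2-C8. As drawn, from left to right, this step is a [3,3]-sigmatropic shift of an allylic azide (Winstein rearrangement). The molecules on the two sides of this step are the same, though atoms have changed places: the step is degenerate. What does the molecule on the left look like? Start at C7: it has three carbon partners, C3 by a double bond, C8 by a single bond, and one carbon of a five-membered ring. That ring holds two oxygens and three carbons, and the carbon bonded to C7 stands between the two oxygens. C3 is a methylene end with two hydrogens. C8 also carries two hydrogens, and it holds the azide chain through N2, with N5 in the middle and N9 at the terminus. Where are the formal charges? On the left, N5 is positive and N9 negative; on the right, N5 is positive and N2 negative. What happens in the carbon chain? C7-C3 drops to a single bond and C8-C7 rises to a double bond. On the right, you read the azide chain from C3: N9, then N5, then N2 at the terminus, and C8 is the methylene end. Every structure stays as optimised in the gas phase; a solvent model changes the energy alone; one level serves throughout, B3LYP-D3(BJ)/def2-SVP, and the energies are electronic; barriers are heights above the reactant at its lowest located minimum. This step's barrier is 25.6 kcal/mol in the gas phase and 25.2 kcal/mol in a conductor-like polarizable continuum model of toluene: the change of medium shifts the barrier by -0.4 kcal/mol. In the class as counted, 140 steps, the median of the shifts is -0.9 kcal/mol, and -1.4 kcal/mol to -0.4 kcal/mol is the span of eight in ten; this step is one of the counted; it lies at the upper edge of that span. As for a further step of this class, the barrier in the conductor-like model of toluene is estimated as the one in the gas phase less 0.9 kcal/mol, the margin being 0.5 kcal/mol, the span's greatest distance from the median; that margin is on the change of medium alone; more than half of the median shift is margin here (0.5 kcal/mol of 0.9 kcal/mol): the direction carries to a further step, the size much less so. For the step at hand, 25.6 kcal/mol less 0.9 kcal/mol gives 24.7 kcal/mol; the calculation in the conductor-like model of toluene gives 25.2 kcal/mol, a distance of 0.5 kcal/mol, inside the margin; with nothing taken off the gap would be 0.4 kcal/mol: on this step the rule does worse than leaving the barrier as it is.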